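Right, let us put the step on the board and read it slowly: `Fc1c(F)c(F)c([C@H:6]2[CH2:3][CH:8]=[N:1]2)c(F)c1F>>Fc1c(F)c(F)c(/[CH:6]=[N:1]/[CH:8]=[CH2:3])c(F)c1F`. On the left we have a ring of four atoms, N1, C6, C3 and C8. C6 carries one hydrogen and a benzene ring with five fluorine atoms, and its sixth ring position is the bond to C6. That aryl group therefore stands directly on one end of the ring's carbon-carbon bond C3-C6. C3 is a methylene group lying between C6 and C8. C8 carries one hydrogen and is double-bonded to N1, and N1 carries no hydrogen.

On the right the ring is gone. We read an open chain, C6, N1, C8, C3, with the aryl group still on C6 and a methylene end at C3. Both sides hold the same atoms, so the two structures are isomers, and neither side has a formal charge.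

Now the bonds. C3-C6 breaks, and it is the only bond that does. C3-C8 rises to a double bond, N1-C6 rises to a double bond, and C8-N1 drops to a single bond. These three changes all join atoms that are already bonded in the ring, and no bond forms between atoms that were apart.

The step drawn here, read from left to right, is a four-electron ring opening of a 1-azetine.

What is open? How high is the path from this ring, where on it does the transition state lie, and how many stages does it have? How do the two ends compare in energy?

We fix how we count. What follows is electronic energy at B3LYP-D3(BJ)/def2-SVP in the gas phase wherever nothing else is named, with each barrier counted from the minimum at the reactant end of the path. Charges are IAO charges and bond orders are Wiberg bond orders in the IAO basis.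

Our eye goes to the bond that has to break, the link between the methylene carbon and the carbon with the aryl group. In the calculation, at 5% of the stretch of the path in which the bonds change the electronic energy at B3LYP-D3(BJ)/def2-SVP in the gas phase is 13.1 kcal/mol above the minimum at the reactant end of the path, with C3-C6 at 1.78 Å (bond order 0.91).

Next we look for the saddle point. Where does it stand along the stretch?

The transition state lies at 41% of the stretch of the path in which the bonds change. Judged by how far the bond changes have come, the transition state is central.

And how high is it? The climb comes out as a barrier of 28.5 kcal/mol in electronic energy above the minimum at the reactant end of the path at B3LYP-D3(BJ)/def2-SVP in the gas phase. Beside it we place a barrier of 32.5 kcal/mol in electronic energy above the minimum at the reactant end of the path at ωB97M-V/def2-TZVP//B3LYP-D3(BJ)/def2-SVP in the gas phase.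

Where along the stretch does the ring bond reach the midpoint of its change? C3-C6 reaches half of its change at 44% of the stretch of the path in which the bonds change.

How many stages are there on the way from one end to the other? The path has a single stage.

Now we step beyond the saddle point and look at the same ring bond again, with the carbon that bears the aryl group at one end of it and the methylene carbon at the other. At 50% of the stretch of the path in which the bonds change the electronic energy at B3LYP-D3(BJ)/def2-SVP in the gas phase is 27.4 kcal/mol above the minimum at the reactant end of the path, with C3-C6 at 2.18 Å (bond order 0.45). The point at 50% of that stretch is not the path's end: its energy stands 37.0 kcal/mol above the minimum at the product end of the path. For the step as a whole we have a reaction energy of -9.6 kcal/mol in electronic energy between the minima at the two ends of the path at B3LYP-D3(BJ)/def2-SVP in the gas phase.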